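The forecaster could see the drawn structures, the bonds that change and nothing numerical: no geometry of the saddle point, no energy. The reactants are `N[C:7](=[NH2+])[NH:5][O-:3]` and `[H][H]`, and the product is the single molecule `N[CH:7](N)[NH:5][OH:3]`. As drawn, the reactant carries a formal negative charge on O3 and a formal positive charge on one nitrogen attached to C7; O3 is bonded to N5, and N5 to C7. In the product both formal charges are gone. Between the two drawings C7-Ha forms, O3-Hb forms and Ha-Hb breaks. The reacting atoms O3, N5, C7, Ha and Hb make up a ring of five atoms at the transition state.

The forecaster pictured dihydrogen being pulled apart between the two charged sites. It reasoned that the oxide would take Hb as a proton and that Ha would go to C7 as a hydride. The forecaster thought the three nitrogens on C7 would spread the positive charge and make this carbon a reluctant acceptor, which should push the barrier up. The forecaster judged the oxide to be an excellent proton acceptor. On the lengths, it expected O3-Hb to be close to a made bond at the transition state and expected C7-Ha to be still long. The forecaster argued that quenching the charges should release much energy and pull the transition state toward the reactant side. It also reasoned that arranging dihydrogen and bending C7 out of its planar shape would work against that pull, and its guess for the position was therefore central. For the barrier the forecaster assumed a value that it thought typical of dihydrogen splitting by a strongly polarised acid and base pair.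

The RGD1 data set gives the saddle point and the energies: electronic energies at B3LYP-D3/TZVP in the gas phase, each side as the set optimised it, each molecule on its own. Ours, on the set's geometries, are the bond orders (Wiberg, IAO basis) and the IAO charges, at B3LYP-D3(BJ)/def2-SVP. The set assigned the saddle point to this reaction with a trained classifier, and it reports no path followed from it at a DFT level.

The geometry comes before the energies. At the carbon side, the optimised saddle point has C7-Ha at 1.76 Å at the transition state. The forecast of 1.55 Å for C7-Ha is 0.21 Å shorter than the calculated value. At the oxygen side of the ring the structure shows O3-Hb at 1.27 Å. For this bond, the forecast of 1.30 Å for O3-Hb is 0.03 Å longer than the calculated value and counts as a hit. The bond inside dihydrogen appears as Ha-Hb at 1.00 Å.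

Lengths alone do not say what share of each change is done, and the bond orders speak to that. On the two new bonds: the bond order of O3-Hb at the transition state, 0.44, is larger than that of C7-Ha, 0.30. The breaking bond is found as Ha-Hb with a bond order of 0.48 at the transition state. Turned into shares, C7-Ha stands at 33% of its change in bond order, and O3-Hb stands at 51% of its change in bond order. For the third bond, Ha-Hb stands at 52% of its change in bond order. At the transition state, Ha-Hb and O3-Hb are about equally far along. The neighbouring bond in the ring is also worth a look, and the calculation has C7-N5 with a bond order of 1.20 at the transition state. Over the whole set, the three forming and breaking bonds have made 45% of their change in bond order on average. As to where the saddle point lies between the two sides, the blind forecast that the transition state would be central holds: the saddle point is central.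

Now the energies. Going from the two reactants to the one product comes with a -22.6 kcal/mol reaction energy. The way back has a 47.2 kcal/mol reverse barrier above the product. In the forward direction the calculation finds a 24.6 kcal/mol barrier above the separate reactants. The blind forecast of 30.0 kcal/mol for the barrier lies 5.4 kcal/mol over the calculated value.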